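The ring of atoms in which the bonds change can be read from the reaction as drawn, `COC[N:3]=[N+:5]=[N-:7].CC(C)/[CH:1]=[CH:2]/C>>COC[N:3]1[N:5]=[N:7][C@H:1](C(C)C)[C@H:2]1C`. Three of its atoms come from the azide chain, N3, N5 and N7, with the methoxymethyl group on N3. Two come from the alkene: C1, which bears the isopropyl group, and C2, which bears the methyl group. At the saddle point these reacting atoms form a ring of five atoms. The step drawn here, read from left to right, is a 1,3-dipolar cycloaddition of an azide to an alkene. Two bonds form, N3-C2 and N7-C1, and they join the ends of the azide chain to the two alkene carbons. N3-N5 drops to a single bond, and C2-C1 drops to a single bond. The product carries a ring of five atoms, and each of the three groups stays on the atom that held it in the reactants.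

How high does the saddle point stand above the separated molecules? What energy separates the two sides of the step? And how far does each number differ from one level to the next? The saddle point and the minima on both sides were optimised at B3LYP-D3(BJ)/def2-SVP, in the gas phase. Every other level here is a single point on those structures. The setting, unless another is named: electronic energy, B3LYP-D3(BJ)/def2-SVP, the gas phase, with a barrier measured from the separated molecules. The geometry's own level assigns this saddle point a 14.5 kcal/mol barrier at B3LYP-D3(BJ)/def2-SVP in the gas phase, in electronic energy, above the separated molecules. For the step as a whole it has a reaction energy of -32.3 kcal/mol at B3LYP-D3(BJ)/def2-SVP in the gas phase, in electronic energy, between the separate, relaxed molecules of the two sides.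

Two further levels remain, and their names suggest the order: M06-2X/6-31G(d) comes next, then M06-2X/def2-TZVP, which shares its functional and has another basis set. What does the first of these assign to the saddle point? On those geometries the saddle point has an 18.5 kcal/mol barrier at M06-2X/6-31G(d)//B3LYP-D3(BJ)/def2-SVP in the gas phase, in electronic energy, above the separated molecules. For the two sides of the step, it has a reaction energy of -39.7 kcal/mol at M06-2X/6-31G(d)//B3LYP-D3(BJ)/def2-SVP in the gas phase, in electronic energy, between the separate, relaxed molecules of the two sides. Going from B3LYP-D3(BJ)/def2-SVP to M06-2X/6-31G(d)//B3LYP-D3(BJ)/def2-SVP, in electronic energy in the gas phase, raises the barrier, counted from the separated molecules, by 4.0 kcal/mol.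

What, then, does the other basis set give on these structures? On the same geometries the saddle point carries a 23.8 kcal/mol barrier at M06-2X/def2-TZVP//B3LYP-D3(BJ)/def2-SVP in the gas phase, in electronic energy, above the separated molecules. The two sides of the step stand apart by a reaction energy of -31.5 kcal/mol at M06-2X/def2-TZVP//B3LYP-D3(BJ)/def2-SVP in the gas phase, in electronic energy, between the separate, relaxed molecules of the two sides. Going from B3LYP-D3(BJ)/def2-SVP to M06-2X/def2-TZVP//B3LYP-D3(BJ)/def2-SVP, in electronic energy in the gas phase, raises the barrier, counted from the separated molecules, by 9.3 kcal/mol.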